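What can anyone know before a calculation? The forecaster could see the structures, the bonds that change, the level and the medium; it could see no number of the calculation. The drawing is this: `C[N+:2](=[CH2:3])[CH2-:6].C[C:1](C)=[CH:7]OC(F)(F)F>>C[N:2]1[CH2:3][C:1](C)(C)[C@@H:7](OC(F)(F)F)[CH2:6]1`. As drawn, from left to right, this step is a 1,3-dipolar cycloaddition of an azomethine ylide to an alkene. Partner A is `[CH2:3]=[N+:2]([CH2-:6])C`, which bears N2, C3 and C6, and partner B is `C[C:1](C)=[CH:7]OC(F)(F)F`, which bears C1 and C7.

In partner A, N2 carries a methyl group and is bonded to both C3 and C6. In partner B, C1 carries two methyl groups and is double-bonded to C7, and C7 carries a trifluoromethoxy group. C3-C1 and C6-C7 form, and a five-membered ring closes with N2 in it.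

What has to be known? The height of the barrier, the lengths of the two new bonds at the transition state and the place of that transition state along the path.

On the barrier, the forecaster reasoned that partner A would be strongly electron-rich. It thought that partner B would also be electron-rich despite the pull of the trifluoromethyl group. It reasoned that this mismatch would raise the barrier, and it expected the two methyl groups on C1 to add to the cost. On the lengths, the forecaster reasoned that C6-C7 should be the shorter new bond at the transition state, since it mistook C6 for the more nucleophilic end (C3 and C6 are equivalent by resonance in this symmetric ylide) and thought that C7 would hold the empty orbital of the alkene. It expected C3-C1 to stay longer because C1 would be turning into a quaternary carbon beside two methyl groups. The forecaster also reasoned that a strongly exothermic step should have an early transition state.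

Now the test of each item. Does a single saddle point join the two sides? The path runs in one stage, and the saddle point has a single imaginary frequency of 302i cm-1.

What does the step release, and how high is the climb? The level is ωB97M-V/def2-TZVP//B3LYP-D3(BJ)/def2-SVP in the gas phase, the energies are given in electronic energy and a barrier is counted from the separated molecules, unless something else is named. The balance of the step comes to a -73.6 kcal/mol reaction energy between the separate, relaxed molecules of the two sides, in electronic energy at ωB97M-V/def2-TZVP//B3LYP-D3(BJ)/def2-SVP in the gas phase. The climb from the pair comes out as a barrier of 6.7 kcal/mol above the complex of the two partners, in electronic energy at ωB97M-V/def2-TZVP//B3LYP-D3(BJ)/def2-SVP in the gas phase. Now the separated molecules. Level after level on the same structures (the saddle point and the minima on both sides, from B3LYP-D3(BJ)/def2-SVP), the barrier in electronic energy above the separated molecules in the gas phase reads 6.8 kcal/mol at B3LYP/6-31G(d), 2.2 kcal/mol at B3LYP-D3(BJ)/def2-TZVP and 1.7 kcal/mol at ωB97M-V/def2-TZVP. The blind forecast of 11.0 kcal/mol for the barrier in electronic energy above the separated molecules at ωB97M-V/def2-TZVP//B3LYP-D3(BJ)/def2-SVP in the gas phase turned out 9.3 kcal/mol too high.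

How close have the new bonds come at the saddle point? The optimised structure has C3-C1 measuring 2.44 Å at the transition state. The forecast of 2.40 Å for C3-C1 turned out 0.04 Å too short, which counts as a hit. The other new bond comes with C6-C7 measuring 2.49 Å. The forecast of 2.20 Å for C6-C7 turned out 0.29 Å too short. Side by side, C3-C1 at the transition state, 2.44 Å, is shorter than C6-C7, 2.49 Å. The finished ring has C3-C1 measuring 1.57 Å at the product end of the path, with C6-C7 measuring 1.54 Å.

What do the electrons add to these distances? The charges are IAO charges and the bond orders are of Wiberg's kind, in the IAO basis, at B3LYP-D3(BJ)/def2-SVP. Which pair of frontier orbitals stands closer? The gap from the HOMO of partner A to the LUMO of partner B at B3LYP-D3(BJ)/def2-SVP, 4.4 eV, is smaller than the gap from the HOMO of partner B to the LUMO of partner A at B3LYP-D3(BJ)/def2-SVP, 6.7 eV. And which way does charge pass? Partner A has given up 0.15 e of charge at the transition state, and partner B has taken up 0.15 e of charge at the transition state.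

Where do the bonds themselves stand? The new ones have a bond order of 0.25 for C3-C1 at the transition state and a bond order of 0.24 for C6-C7. The bonds that the partners brought with them have a bond order of 1.32 for C3-N2, a bond order of 1.36 for N2-C6 and a bond order of 1.59 for C1-C7.

How much of the way is that? C3-C1 has covered 25% of the way to its product bond order, and C6-C7 has covered 23% of the way to its product bond order. C3-C1 and C6-C7 are about equally far along at the transition state. The two forming bonds have made 24% of their change in bond order on average at the transition state. The blind forecast that the transition state would be early holds: the transition state is early.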